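`C[NH:2][C:4](=O)[C:3]#[C:7]N`

Student: How high is the barrier for this amino shift, and what does each level of theory say about it?

Tutor: Look at the ring of four reacting atoms at the saddle point: N2, C4, C3 and C7. The whole step is `C[NH:2][C:4](=O)[C:3]#[C:7]N>>C[NH:2][C:7](N)=[C:3]=[C:4]=O`. In the reactant `C[NH:2][C:4](=O)[C:3]#[C:7]N` the methylamino nitrogen N2 is bonded to the carbonyl carbon C4. C4 carries C3, and C3 is joined to C7 by a triple bond, with an amino group on C7. In the product `C[NH:2][C:7](N)=[C:3]=[C:4]=O` N2 stands on C7, so that C7 now bears two nitrogen atoms. To get there, N2-C7 forms and N2-C4 breaks. Along the carbon chain, C3-C7 drops to a double bond, while C4-C3 rises to a double bond. What remains is a chain of cumulated double bonds from C7 through C3 and C4 to the oxygen.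

The saddle point and the minima on both sides of it were optimised at B3LYP-D3(BJ)/def2-SVP; every other level is a single point on those structures. Two questions are then open. How high is the climb from the reactant minimum to this four-membered arrangement? And what does each of the other levels make of the same climb?

A word on conventions comes before any number: energies are given in electronic energy at B3LYP-D3(BJ)/def2-SVP in the gas phase, unless something else is named, and a barrier is counted from the minimum at the reactant end of the path.

For the migration of N2 from C4 to C7, with the saddle point and the minima on both sides kept as optimised at B3LYP-D3(BJ)/def2-SVP, the barrier in electronic energy above the minimum at the reactant end of the path in the gas phase comes to 58.2 kcal/mol at B3LYP-D3(BJ)/def2-SVP, 59.1 kcal/mol at M06-2X/def2-TZVP and 55.7 kcal/mol at ωB97M-V/def2-TZVP.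

The energy between the two ends of the path is a separate matter. The geometry's own level yields a reaction energy in electronic energy between the minima at the two ends of the path at B3LYP-D3(BJ)/def2-SVP in the gas phase that comes to -10.8 kcal/mol. The next level returns a reaction energy in electronic energy between the minima at the two ends of the path at M06-2X/def2-TZVP//B3LYP-D3(BJ)/def2-SVP in the gas phase that comes to -8.2 kcal/mol. At the third level the calculation finds a reaction energy in electronic energy between the minima at the two ends of the path at ωB97M-V/def2-TZVP//B3LYP-D3(BJ)/def2-SVP in the gas phase that comes to -8.2 kcal/mol.

Now the shifts of the barrier, in the same order of levels. Set against B3LYP-D3(BJ)/def2-SVP, M06-2X/def2-TZVP//B3LYP-D3(BJ)/def2-SVP moves the barrier, counted from the minimum at the reactant end of the path, by 0.8 kcal/mol, which counts as about the same, both in electronic energy in the gas phase. Set against B3LYP-D3(BJ)/def2-SVP, ωB97M-V/def2-TZVP//B3LYP-D3(BJ)/def2-SVP lowers the barrier, counted from the minimum at the reactant end of the path, by 2.6 kcal/mol, both in electronic energy in the gas phase.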